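`O=[C:8]1[CH2:4][C@@H:1](c2ccccn2)[CH2:6]1`

The bonds to name are C4-C1, C6-C8, C4-C8 and C1-C6, and you find all four between labelled atoms here: `O=[C:8]1[CH2:4][C@@H:1](c2ccccn2)[CH2:6]1>>O=[C:8]=[CH2:4].c1ccc([CH:1]=[CH2:6])nc1`. As drawn, from left to right, this step is a [2+2] cycloreversion of a cyclobutanone to a ketene and an alkene.

What stands on the left? One molecule, `O=[C:8]1[CH2:4][CH:1](c2ccccn2)[CH2:6]1`, with a ring of four carbons: C8, C4, C1 and C6 in that sequence, closed by the bond from C6 back to C8. C8 is the carbonyl carbon and carries the oxygen by a double bond. C4 and C6 are the two methylene carbons, one on each side of C8, and each bears two hydrogens. C1 is the ring carbon joined to both C4 and C6. It bears one hydrogen and a pyridine ring, attached through the carbon next to the pyridine nitrogen.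

Which bonds break? C4-C1 breaks, and C6-C8 breaks. Look at where these two lie: they share no atom, and each is a bond of the four-membered ring. What becomes of the other two ring bonds, C4-C8 and C1-C6? Each rises to a double bond. The one ring of four carbons is thereby cut into two pieces of two carbons each.

And on the right? Two molecules stand in place of one. In the ketene, `[CH2:4]=[C:8]=O`, C8 has double bonds to the oxygen and to C4, and C4 bears its two hydrogens. In the alkene, `[CH2:6]=[CH:1]c1ccccn1`, the new double bond is C1-C6, with C1 bearing its hydrogen and the pyridine ring, and C6 its two hydrogens.

B3LYP-D3(BJ)/def2-SVP, gas phase, for energies, geometries and harmonic frequencies alike; in this class one molecule passes through the saddle point, and both barriers count from the reactant at its lowest located minimum. Zero-point energy is what a molecule's vibrations keep at absolute zero; a barrier takes in its change from starting point to saddle point. 43.8 kcal/mol in electronic energy, 41.7 kcal/mol with zero-point energy: a correction of -2.1 kcal/mol. 44 reactions of the class are counted: their median correction is -2.2 kcal/mol, and four of five run from -2.6 kcal/mol to -2.0 kcal/mol. A margin of 0.4 kcal/mol around the electronic barrier less 2.2 kcal/mol took in at least four in five of these reactions: keep it for a further reaction. For this reaction the median correction gives 41.6 kcal/mol, the computed barrier 41.7 kcal/mol: a gap of 0.1 kcal/mol, inside the margin.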